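The ring in which the bonds change has five atoms at the saddle point of this step, and the reaction as drawn labels them: `COC(=O)[N-:1]/[N+:8](C)=[N:7]/C.c1csc([C:9]#[CH:2])c1>>COC(=O)[N:1]1[N:8](C)[N:7](C)[C:9](c2cccs2)=[CH:2]1`. Three of the five are nitrogens in a chain on the first reactant, `C/[N:7]=[N+:8](\C)[N-:1]C(=O)OC`. N1 carries the formal negative charge and the methoxycarbonyl group, N8 carries the formal positive charge and a methyl group, and N7, joined to N8 by a double bond, carries the second methyl group. The other two are the carbons of the triple bond in `[CH:2]#[C:9]c1cccs1`: C9 bears the thienyl ring and C2 bears the hydrogen. N1 and N7 are the two ends of the chain, and these ends are the atoms that reach the triple bond.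

Reading across the arrow, N7 ends up bonded to C9, the carbon with the thienyl ring, and N1 ends up bonded to C2, the carbon with the hydrogen. Two new bonds form, N7-C9 and N1-C2, and the product `COC(=O)[N:1]1[CH:2]=[C:9](c2cccs2)[N:7](C)[N:8]1C` is a ring of five atoms. In that drawing, N7-N8 has become a single bond and C9-C2 a double bond. The drawn product carries no formal charges, and each of its three ring nitrogens has three single bonds. The ester group stays on N1, the methyl groups stay on N8 and N7, and the thienyl ring stays on C9. How high is the barrier to this closure?

Each number in a solvent rests on single points at the gas-phase geometries, in electronic energy at B3LYP-D3(BJ)/def2-SVP, and is set against the gas phase; the barrier is counted from the complex of the two partners; up to 0.5 kcal/mol counts as about the same.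

The saddle point in question joins N7 to C9 and N1 to C2 in the same step.

The calculation finds a barrier of 14.5 kcal/mol in the gas phase for this step.

With the conductor-like model, acetonitrile raises the barrier by 2.4 kcal/mol; toluene raises it by 1.3 kcal/mol.

With SMD, acetonitrile raises the barrier by 1.6 kcal/mol; toluene raises it by 0.1 kcal/mol: the second counts as about the same as in the gas phase.

The two continuum models part most for toluene: SMD gives a barrier 1.2 kcal/mol lower than the conductor-like model.

The thienyl ring on C9 and the ester group on N1 stand outside the five reacting atoms.

The charges are IAO charges.

The labelled atoms are N1, N8 and N7 of the nitrogen chain and C9 and C2 of the triple bond as drawn; N7-C9 and N1-C2 form, N7-N8 drops to a single bond, and C9-C2 drops to a double bond.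

The labelled atoms bear 0.28 e less charge, whatever its sign, at the transition state than at the reactant end of the path.

Of every 100 steps computed alike whose labelled atoms bear over 0.10 e less charge, signs aside, at the transition state, acetonitrile in the conductor-like model lowers the barrier in 31, leaves it about the same in 35 and raises it in 34: this step is one of the 34 with the higher barrier; in SMD acetonitrile raises this step's barrier.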